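A: The bonds to name in `[CH2:8]=[CH:4]COc1[c:7]cn(c(=O)c1F)[C@@H]1O[C@@H]([C@H]([C@H]1O)O)CO>>[CH2:8][C@H:4]1COc2[c:7]1cn(c(c2F)=O)[C@H]1[C@H](O)[C@@H]([C@@H](CO)O1)O`: C4-C7 forms, and nothing breaks. C8-C4 turns into a single bond. In the product, C8 is a methylene radical outside the new ring.

B: So the class of step?

A: In kind, the step is a closure of a five-membered ring by an aryl radical at an allyl group.

B: What is bonded to the reacting atoms?

A: C7 is the radical carbon of the ring that carries the carbonyl group. One neighbour of C7 bears the ether oxygen, and the fluorine stands on the next ring carbon beyond that one. The other neighbour of C7 is a ring carbon with one hydrogen, bonded to the ring nitrogen, and the sugar ring hangs on that nitrogen.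

B: And the allyl group?

A: C4 is the inner carbon of its double bond, with one hydrogen, with C8, and with the methylene group that links it to the ether oxygen. C8 is the terminal carbon, with two hydrogens.

B: How near do C4 and C7 stand at the transition state, and how long is C8-C4 there?

A: The calculation yields C4-C7 at 2.39 Å in the transition structure, beside a C8-C4 separation of 1.34 Å in the transition structure.

B: And on either side of it?

A: Beside those stand C8-C4 measuring 1.32 Å at the path's start, C8-C4 measuring 1.48 Å at the product end and C4-C7 measuring 1.51 Å in the path's last minimum.

B: How high is the barrier?

A: For the energies, the measure is gas-phase electronic energy, from the minimum on the reactant side. Both energies and geometries were computed with OrbMol v2, a neural network potential. The calculation gives a barrier of 1.2 kcal/mol. The path was followed from one initial conformer.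

B: And where does the step finish?

A: The step comes with a -37.8 kcal/mol reaction energy, between the minima at either end. The potential was fitted to ωB97M-V in def2-TZVPD.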